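Question: in the step drawn here, which bonds change between which atoms, and how far does its barrier depend on the kind of calculation?

Drawn as `C[Si](C)(C)C[C-:9]([CH:5]=[CH2:3])[N+:2]#[C:1]C>>C[Si](C)(C)C[C:9]1=[CH:5][CH2:3][C:1](C)=[N:2]1`, the reactant carries a trimethylsilylmethyl group and a vinyl group on C9, and a methyl group on C1. The step drawn here, read from left to right, is a 1,5-electrocyclisation of a C-vinyl nitrile ylide.

In the reactant, C9 bears the formal negative charge and has three neighbours: C5, N2 and the methylene carbon of the trimethylsilylmethyl group. N2 bears the formal positive charge and stands between C9 and C1, with a triple bond to C1. The five atoms C3, C5, C9, N2 and C1 make an open chain. One end of this chain is C3, the methylene end of the vinyl group, which carries two hydrogens. The other end is C1, at the outer end of the triple bond. C5 carries one hydrogen. The silicon stands one carbon away from C9, and none of the bonds that change touches it. All hydrogens stay on their carbons.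

The two chain ends are the atoms that must meet. C1-C3 forms, and it is the one new bond of the step. C5-C3 drops to a single bond. C9-C5 rises to a double bond. The product is a neutral five-membered ring with one nitrogen in it. C1 now bears its methyl group, C3 and a double bond to N2, and C3 is a ring methylene.

The geometries come from B3LYP-D3(BJ)/def2-SVP; the barriers, electronic energies in the gas phase, count from the reactant at its lowest located minimum. -0.7 kcal/mol: by so much this step's barrier moves from B3LYP-D3(BJ)/def2-SVP, 12.9 kcal/mol, to B3LYP-D3(BJ)/def2-TZVP, 12.2 kcal/mol. Of its class 66 steps are computed alike: for them that move has a median of -0.7 kcal/mol, and eight of ten lie between -1.2 kcal/mol and -0.5 kcal/mol: this step lies inside that span. The barrier at B3LYP-D3(BJ)/def2-SVP with the class's median added came within 0.5 kcal/mol of the barrier at B3LYP-D3(BJ)/def2-TZVP in eight of ten or more of these steps: allow for as much on a next step of the class. For this step too the sum came within the allowance: 12.2 kcal/mol, 0.0 kcal/mol from its barrier at B3LYP-D3(BJ)/def2-TZVP; with nothing added the two barriers lie 0.7 kcal/mol apart; this step is one of the 66 steps counted.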